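Let us put the drawing on the board and read it slowly: `O=c1ccc2ccc(cc2o1)OC[C@@H]1[C@@](O1)(C)C[C@H]1C[C@@](C)(C(O1)=O)[OH:9].n1(C)c[n+:6]([C:2](C)=O)cc1.O=C(C(C)C)[O-:5]>>c1(=O)ccc2c(o1)cc(cc2)OC[C@@H]1[C@@](C[C@H]2C[C@]([O:9][C:2](=O)C)(C(O2)=O)C)(O1)C.C(=O)([OH:5])C(C)C.c1[n:6]ccn1C`. On the left, in the substrate, O9 is a hydroxyl oxygen carrying H9. It sits on a ring carbon that also bears a methyl group, and that carbon stands next to the ring's carbonyl carbon. This ring has five atoms and holds an ester group. In the acetyl methylimidazolium, C2 is a carbonyl carbon with a methyl group, and it is bonded to N6, a ring nitrogen with a formal positive charge. The isobutyrate brings O5, an oxygen of a carboxylate group with a formal negative charge. On the right, O9 carries the acetyl group, O5 carries the former H9, and N6 is a neutral ring nitrogen.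

Set the two sides beside each other and we read that O9-C2 forms, H9-O5 forms, C2-N6 breaks and O9-H9 breaks. The step is an acyl transfer from an acyl imidazolium ion to an alcohol, with a carboxylate taking the proton.

So we have questions for the board. At the transition state, how close are O9 and C2? Where does H9 stand, nearer to O9 or nearer to O5? How stretched is C2-N6 there?

Let us write down the bonds that break, for reference: we have C2-N6 of length 1.44 Å at the path's start and an O9-H9 distance of 0.99 Å at the reactant end. The saddle point shows lengths of 2.04 Å for O9-C2 and 1.07 Å for H9-O5 and 1.50 Å for C2-N6 and 1.41 Å for O9-H9. For the bonds that form, the computed values are an O9-C2 distance of 1.37 Å at the path's end and an H9-O5 distance of 0.98 Å at the end of the path.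

Lengths are one measure, and we want a second one beside them; bond orders are Wiberg's, from GFN2-xTB. What do the bonds that form look like by that measure? We find O9-C2 with a bond order of 0.29 in the transition structure and H9-O5 with a bond order of 0.62. And the bonds that break? Here we read C2-N6 with a bond order of 0.85 and O9-H9 with a bond order of 0.21.

Now we turn to the energies, and for these, barriers count from the reactant-side minimum, as gas-phase electronic energy; at the start of the path the molecules form one complex. The neural network potential OrbMol v2 supplied energies and coordinates. The potential aims to copy ωB97M-V with def2-TZVPD. A small network trained on similar steps at the potential's target DFT level corrected the electronic energies. How high is the step? The calculation puts it at a barrier that comes to 13.3 kcal/mol. And how do the two sides of the step compare? We write beside it a reaction energy that comes to -10.3 kcal/mol from the first minimum to the last, with the products still together as one complex. The barrier counts from a single arrangement and conformer of the partners, and a lower one is not ruled out. Zero-point energy is missing from the electronic energies, while a hydrogen moves in this step. At the end of this path the imidazole has left the carbon; a shallow tetrahedral adduct on the way is not ruled out at the reference level.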